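Start with what sits on the reacting atoms in `Fc1cccc([N:2]=[N+:1]=[N-:8])c1.CC(=O)[C:6]#[CH:5]>>CC(=O)[c:6]1[n:8][n:1][n:2](-c2cccc(F)c2)[cH:5]1`. The azide chain runs N2, N1, N8. N2 carries a phenyl ring with a fluorine in the meta position, N1 is the middle nitrogen, and N8 is the bare end of the chain. The alkyne has two carbons: C5 carries only a hydrogen, and C6 carries the acetyl group, so a ketone carbonyl stands right beside a reacting atom. The step drawn here, read from left to right, is a 1,3-dipolar cycloaddition of an azide to an alkyne. The bonds N2-C5 and N8-C6 form. The drawn product is a closed ring of five atoms, three of them nitrogen: `CC(=O)c1cn(-c2cccc(F)c2)nn1`. The acetyl group and the fluorinated phenyl ring both stay on as substituents of that ring.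

From the structures one would expect the acetyl group to pull electron density out of the alkyne. The forecaster reasoned that this should make the alkyne a readier partner for the azide. The forecaster judged that the fluorine on the ring would raise the barrier a little. It expected the acetyl group to make up for that, and the barrier should come out somewhat below that of a plain phenyl azide with an unactivated alkyne. The forecaster reasoned that turning the azide and the alkyne into the new ring should release a great deal of energy. It expected the conjugation of the acetyl group with the ring to push that release further still.

The first question for the calculation is how high the climb is, and that needs a convention. The setting, unless another is named: electronic energy, ωB97M-V/def2-TZVP//B3LYP-D3(BJ)/def2-SVP, the gas phase, with a barrier measured from the separated molecules. Under it, the calculation arrives at a barrier that comes to 17.2 kcal/mol above the separated molecules, in electronic energy at ωB97M-V/def2-TZVP//B3LYP-D3(BJ)/def2-SVP in the gas phase. On that height, the blind forecast of 19.0 kcal/mol for the barrier in electronic energy above the separated molecules at ωB97M-V/def2-TZVP//B3LYP-D3(BJ)/def2-SVP in the gas phase came out 1.8 kcal/mol too high, which counts as a hit.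

That figure starts from the two molecules apart. The two partners can also settle into a complex, and the count can start there. The second way of counting gives a barrier that comes to 22.5 kcal/mol above the complex of the two partners, in electronic energy at ωB97M-V/def2-TZVP//B3LYP-D3(BJ)/def2-SVP in the gas phase. Counted from the complex of the two partners the barrier in electronic energy at B3LYP-D3(BJ)/def2-SVP in the gas phase is 7.7 kcal/mol higher than counted from the separated molecules. One caution: in a basis of this size each partner borrows the other's basis functions once the two are close, which lowers the complex and the transition state by a few kcal/mol against the separated molecules (basis-set superposition).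

Now the level of theory. The structures stay put, and only the method for the energy changes. One set of structures, the saddle point and the minima on both sides as optimised at B3LYP-D3(BJ)/def2-SVP, gives a barrier in electronic energy above the separated molecules in the gas phase of 11.8 kcal/mol at B3LYP-D3(BJ)/def2-SVP, 10.5 kcal/mol at B3LYP-D3(BJ)/6-31G(d), 15.8 kcal/mol at ωB97X-D/def2-SVP, 19.1 kcal/mol at ωB97X-D/def2-TZVP and 17.2 kcal/mol at ωB97M-V/def2-TZVP. Take the shifts against the level of the geometries one at a time. Going from B3LYP-D3(BJ)/def2-SVP to B3LYP-D3(BJ)/6-31G(d)//B3LYP-D3(BJ)/def2-SVP, in electronic energy in the gas phase, lowers the barrier, counted from the separated molecules, by 1.3 kcal/mol. Next, going from B3LYP-D3(BJ)/def2-SVP to ωB97X-D/def2-SVP//B3LYP-D3(BJ)/def2-SVP, in electronic energy in the gas phase, raises the barrier, counted from the separated molecules, by 4.0 kcal/mol. Last, going from B3LYP-D3(BJ)/def2-SVP to ωB97X-D/def2-TZVP//B3LYP-D3(BJ)/def2-SVP, in electronic energy in the gas phase, raises the barrier, counted from the separated molecules, by 7.3 kcal/mol.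

That leaves where the step leads, the finished ring. The step has a reaction energy that comes to -72.0 kcal/mol between the minima at the two ends of the path, in electronic energy at ωB97M-V/def2-TZVP//B3LYP-D3(BJ)/def2-SVP in the gas phase. The path shows a reaction energy that comes to -69.3 kcal/mol between the minima at the two ends of the path, in electronic energy at B3LYP-D3(BJ)/def2-SVP in the gas phase. The two sides show a reaction energy that comes to -77.5 kcal/mol between the separate, relaxed molecules of the two sides, in electronic energy at ωB97M-V/def2-TZVP//B3LYP-D3(BJ)/def2-SVP in the gas phase. The blind forecast of -55.0 kcal/mol for the reaction energy in electronic energy between the separate, relaxed molecules of the two sides at ωB97M-V/def2-TZVP//B3LYP-D3(BJ)/def2-SVP in the gas phase came out 22.5 kcal/mol too high.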